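Notes to self, reading the groups off `c1c(ccc(O)c1)O[C@H]1[C@@H]([C@H]([C@H](O)[C@H](O1)COC([C:2](=[CH2:7])CCO)=O)O)O.C1CCCC[CH:4]1>>C1CC[CH:4]([CH2:7][C:2](CCO)C(OC[C@H]2O[C@H]([C@H](O)[C@@H](O)[C@@H]2O)Oc2ccc(O)cc2)=O)CC1`. C2 carries the ester carbonyl carbon and a hydroxyethyl chain, and is double-bonded to C7. C7 is a bare methylene carbon, with two hydrogens and nothing else on it. C4 is the radical carbon of the cyclohexyl radical, with one hydrogen and two ring carbons. The ester oxygen is joined to a methylene group on a six-membered ring, which has one ring oxygen, three hydroxyl groups and a hydroxyphenoxy group.

What happens here is an addition of a carbon radical to the methylene end of an alkene that bears a carbonyl group.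

Bonds to track: C7-C4 forms, and nothing is drawn as breaking. C7-C2 becomes a single bond, and in the product the unpaired electron sits on C2.

Open questions. How close do C7 and C4 come at the saddle point? How far has C7-C2 stretched there, measured against the alkene and the product? What is the barrier, and where does the energy of the step finish?

Take the new bond: the optimised structure has C7-C4 measuring 2.35 Å at the saddle point, beside C7-C4 at 1.54 Å at the product end. For the old double bond, the calculation yields C7-C2 at 1.33 Å at the path's start, C7-C2 at 1.35 Å in the transition state and C7-C2 at 1.49 Å in the path's last minimum.

Now the energies. For these, the measure is gas-phase electronic energy, from the complex of both partners. OrbMol v2 (a neural network potential) supplied both energies and geometries. The calculation gives the step a 4.5 kcal/mol barrier. For the step as a whole there is a -28.2 kcal/mol reaction energy, from start to end of the path. The barrier is counted from one arrangement and conformer of the partners, and a lower one is not ruled out. The potential was built to copy ωB97M-V in def2-TZVPD.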